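Start with what sits on the reacting atoms in `C[B:5](C)[CH2:8][C:7](CC#N)=[O:2]`. B5 carries two methyl groups and C8, three substituents in all, and the drawing puts no formal charge on it. C8 is a methylene with two hydrogens, and its two heavy neighbours are B5 and C7. C7 is the carbonyl carbon: a double bond to O2, a single bond to C8, and a single bond to a second methylene, which carries the cyano group. O2 has C7 as its one neighbour. Boron therefore sits one carbon away from the carbonyl carbon on one side, and the cyano group sits one carbon away on the other.

Full reaction, labels kept: `C[B:5](C)[CH2:8][C:7](CC#N)=[O:2]>>C[B:5](C)[O:2][C:7](CC#N)=[CH2:8]`.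

As drawn, from left to right, this step is a 1,3-shift of boron from carbon to oxygen in an alpha-boryl ketone.

Four bonds change, all among B5, C8, C7 and O2. B5-O2 forms. B5-C8 breaks. C8-C7 rises to a double bond. C7-O2 drops to a single bond. In `[CH2:8]=[C:7](CC#N)[O:2][B:5](C)C`, O2 now bears B5 and C7, and C8 is a terminal methylene double-bonded to C7. B5 again has three substituents: two methyl groups and O2. The two methyl groups stay on B5, the methylene with its cyano group stays on C7, and the carbon-nitrogen triple bond is untouched. Reactant and product are neutral isomers, and neither has a ring.

Both barriers are electronic energies in the gas phase, counted from the reactant at its lowest located minimum, on geometries from B3LYP-D3(BJ)/def2-SVP. -1.5 kcal/mol: by so much this step's barrier moves from B3LYP-D3(BJ)/def2-SVP, 14.9 kcal/mol, to ωB97M-V/def2-TZVP, 13.4 kcal/mol. Of its class 59 steps are computed alike: for them that move has a median of -1.8 kcal/mol, and eight of ten lie between -2.7 kcal/mol and -0.8 kcal/mol: this step lies inside that span. In eight of ten or more of these steps the class's median, added to the barrier at B3LYP-D3(BJ)/def2-SVP, gave the barrier at ωB97M-V/def2-TZVP to within 1.0 kcal/mol: on a next step of the class computed alike allow for that much. On this step itself 14.9 kcal/mol with the median added gives 13.1 kcal/mol, 0.3 kcal/mol from the 13.4 kcal/mol at ωB97M-V/def2-TZVP: within that allowance; without the median added the miss is 1.5 kcal/mol; this step is one of the 59 steps counted.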